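Which bonds have to be made and broken to get from one side to the other of `CC(C)[C:3]1=[CH:7][C:6](=O)[C@@H:4]1C#N>>CC(C)/[C:3]([CH:7]=[C:6]=O)=[CH:4]/C#N`?

Take the breaking bond: C6-C4 is the one bond that is cut, and no bond appears between atoms that were unbonded in the reactant. The step drawn here, read from left to right, is an electrocyclic ring opening of a cyclobutenone to a vinylketene. On the left stands a single molecule with a four-membered ring. Around that ring the atoms run C3, C7, C6 and C4. C3 and C7 share the ring's double bond, C6 is a carbonyl carbon, doubly bonded to its oxygen, and C4 is a stereocentre carrying a hydrogen and the cyano group. C3 carries the isopropyl group. On the right stands an open chain with no ring at all. There C6 is the central carbon of the ketene unit, bonded to C7 alone among the carbons. C6-C7 rises to a double bond. C7-C3 drops to a single bond. C3-C4 rises to a double bond, new on the product side. Across that bond the product is drawn with the cyano group on C4 trans to the isopropyl group on C3, and C4 is a stereocentre no longer.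

By reaction energy is meant the difference between the minima at the two ends of the path; the energies are electronic, in the gas phase; both levels are run on one set of geometries, from B3LYP-D3(BJ)/def2-SVP. This step's reaction energy reads -6.4 kcal/mol at M06-2X/def2-TZVP and -4.0 kcal/mol at ωB97M-V/def2-TZVP; the shift is +2.4 kcal/mol. Within the class, over 127 counted steps, the median shift is +2.6 kcal/mol, with eight of ten between +2.1 kcal/mol and +3.4 kcal/mol; this step, one of those counted, lies inside that span. As to a further step of the class, add 2.6 kcal/mol to its reaction energy at M06-2X/def2-TZVP to estimate the one at ωB97M-V/def2-TZVP, give or take 0.8 kcal/mol, that span's farthest reach from its median; the margin is on the shift between the two levels alone, not on how accurate either level is. This step by the rule: -6.4 kcal/mol plus 2.6 kcal/mol comes to -3.8 kcal/mol; at ωB97M-V/def2-TZVP the calculation gives -4.0 kcal/mol, a gap of 0.2 kcal/mol, inside the margin.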